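Which bonds have to be made and broken in `CCCc1cccc[c:8]1[O:5][C:4](C)=[S:6]>>CCCc1cccc[c:8]1[S:6][C:4](C)=[O:5]`, and what stands on each side of the arrow?

C8-S6 has to be made, and C8-O5 has to be broken. The step drawn here, read from left to right, is a 1,3 shift of an aryl group from oxygen to sulfur in O-aryl thiono compounds.

Start on the left. The reactant is a thionoester: C4 carries a methyl group, a double bond to S6 and a single bond to O5, and O5 links C4 to C8 of a benzene ring. C8 is a ring carbon that bears no hydrogen, and the ring carbon next to it carries an unbranched propyl chain of three carbons. On this side O5 has two partners, C4 and C8, while S6 has one, C4.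

Now look at the right. The product is a thioester: S6 stands between C8 and C4, and O5 is bonded to C4 alone. O5-C4 rises to a double bond, and C4-S6 drops to a single bond. C4 has three partners on each side of the arrow: the methyl carbon, O5 and S6.

By reaction energy is meant the difference between the reactant and the product, each at its lowest located minimum; both levels are run on one set of geometries, from B3LYP-D3(BJ)/def2-SVP; electronic energies in the gas phase are used throughout. This step's reaction energy is -10.2 kcal/mol at B3LYP-D3(BJ)/def2-SVP and -12.5 kcal/mol at B3LYP-D3(BJ)/def2-TZVP: the reaction energy shifts by -2.3 kcal/mol. Within the class, over 253 counted steps, the shift has its median at -2.4 kcal/mol; -2.9 kcal/mol to -2.2 kcal/mol holds eight of ten; this step, one of those counted, lies inside that span. For a further step in this class, the class's rule gives that step's reaction energy at B3LYP-D3(BJ)/def2-TZVP as the one at B3LYP-D3(BJ)/def2-SVP less 2.4 kcal/mol; 0.5 kcal/mol is the margin, that span's farthest reach from its median; what the margin covers is the shift's spread among the counted steps, not the error of either level. Worked on this step, -10.2 kcal/mol less 2.4 kcal/mol makes -12.6 kcal/mol; the calculation at B3LYP-D3(BJ)/def2-TZVP has -12.5 kcal/mol; the difference, 0.1 kcal/mol, is inside the margin; if the 2.4 kcal/mol is left out, the gap comes to 2.3 kcal/mol.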